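The reactant end of the path holds two partners, the diazo compound `C[CH:8]=[N+:9]=[N-:2]` and the alkyne `CC(C)[C:7]#[C:4]C`, and the step as drawn is `C[CH:8]=[N+:9]=[N-:2].CC(C)[C:7]#[C:4]C>>CC(C)[C:7]1=[C:4](C)[C@H:8](C)[N:9]=[N:2]1`. The step drawn here, read from left to right, is a 1,3-dipolar cycloaddition of a diazo compound to an alkyne. At the reactant end, C8 and C4 share no bond, and neither do N2 and C7. In the diazo compound, C8 carries a methyl group and a hydrogen and is joined by a double bond to N9, the central nitrogen, which bears the formal positive charge; the terminal nitrogen N2 bears the formal negative charge. In the alkyne, a triple bond joins C7, which carries the isopropyl group, to C4, which carries a methyl group. The product is a ring of five atoms, drawn with no formal charges: N2 is bonded to C7 and N9, N9 to N2 and C8, C8 to N9 and C4, and C4 to C8 and C7. Every atom of both partners stays in this ring or on its substituents. Two bonds form, C8-C4 and N2-C7. The terminal nitrogen thus ends up on the carbon with the isopropyl group, and C8 on the carbon with the methyl group. C8-N9 drops to a single bond, and C4-C7, a triple bond in the alkyne, is a double bond in the ring. C8 is a stereocentre in the product.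

Unless the sentence names something else, read every energy as electronic energy at B3LYP-D3(BJ)/def2-SVP in the gas phase and every barrier as measured from the complex of the two partners. Also, by bond order is meant the Wiberg bond order in the IAO basis, by charge the IAO charge. The pairs to look at are C8 with C4 and N2 with C7. 24% of the way along the stretch of the path in which the bonds change, the electronic energy at B3LYP-D3(BJ)/def2-SVP in the gas phase lies 18.4 kcal/mol above the complex of the two partners; C8-C4 measures 2.37 Å (bond order 0.21), N2-C7 measures 2.38 Å (0.18). Where does the transition state lie? The transition state is reached at 31% of the stretch of the path in which the bonds change. How high does it stand above the complex? The calculation finds a barrier of 18.9 kcal/mol in electronic energy above the complex of the two partners at B3LYP-D3(BJ)/def2-SVP in the gas phase. Beside it stands a barrier of 20.8 kcal/mol in electronic energy above the complex of the two partners at ωB97M-V/def2-TZVP//B3LYP-D3(BJ)/def2-SVP in the gas phase. Is this transition state early or late? Early or late is judged here by the bond orders: on average the two forming bonds have come 25% of their way at the transition state (early under 40%, late over 60%), which makes it early; the place on the way, in per cent of the stretch, is a second measure. Along the path the bonds change in one stage. C8-C4 and N2-C7 are the bonds to read once more. 50% of the way along the stretch of the path in which the bonds change, the electronic energy at B3LYP-D3(BJ)/def2-SVP in the gas phase lies 12.1 kcal/mol above the complex of the two partners; C8-C4 measures 2.03 Å (bond order 0.58), N2-C7 measures 2.13 Å (0.49). The point at 50% of that stretch is not the path's end: its energy stands 60.7 kcal/mol above the minimum at the product end of the path. The step as drawn carries a -48.6 kcal/mol reaction energy in electronic energy between the minima at the two ends of the path at B3LYP-D3(BJ)/def2-SVP in the gas phase.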